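Look at what sits on the reacting atoms in `C[C:10](=[O:6])[CH:5]=[C:2]=[O:4].FC(F)(F)[C:8]#[CH:7]>>C[c:10]1[o:6][cH:7][c:8](C(F)(F)F)[c:2](=[O:4])[cH:5]1`. The step drawn here, read from left to right, is a [4+2] cycloaddition of an alpha-oxoketene with an alkyne to a 4H-pyran-4-one. On the alpha-oxoketene, the ketene carbon C2 is double-bonded to O4 and to C5; C5 carries one hydrogen and joins C2 to the ketone carbon C10, which bears a methyl group and the ketone oxygen O6. The alkyne is terminal: C7 carries a hydrogen, and C8 carries the trifluoromethyl group. Two bonds form. O6-C7 forms between the ketone oxygen and the alkyne carbon with the hydrogen. C2-C8 forms between the ketene carbon and the alkyne carbon with the trifluoromethyl group. These two new bonds close a six-membered ring of O6, C7, C8, C2, C5 and C10. O6-C10 drops to a single bond, and C5-C2 drops to a single bond as well. C10-C5 rises to a double bond. C7-C8, a triple bond in the alkyne, is a double bond in the product. Barriers are told in electronic energy, at B3LYP-D3(BJ)/def2-SVP; as its zero a barrier has the separated molecules; a solvent model enters by single points alone, on the geometries optimised in the gas phase. From the gas phase to a conductor-like polarizable continuum model of toluene this step's barrier goes from 13.8 kcal/mol to 15.2 kcal/mol, a shift of +1.4 kcal/mol with the change of medium. Taking the 277 counted steps of the class together, the barrier shifts by a median of +1.4 kcal/mol, in eight of ten steps by +0.8 kcal/mol to +1.8 kcal/mol; this step is one of the counted; it lies within that span. For a further step that belongs to this class, the estimate of the barrier in the conductor-like model of toluene is the value in the gas phase plus 1.4 kcal/mol, in most cases within 0.6 kcal/mol, the farthest that the span runs from its median; the margin is as wide as the shift scatters in the class and says nothing of a model's accuracy. For the step at hand, 13.8 kcal/mol plus 1.4 kcal/mol gives 15.2 kcal/mol, the very value computed in the conductor-like model of toluene, to the tenth; without the 1.4 kcal/mol of the rule the gap is 1.4 kcal/mol.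

How often such an estimate holds was counted on some computed cases of the class; for further cases it may hold less often.

This step's gas-phase barrier is better taken from ωB97M-V/def2-TZVP, which on the same geometries gives 21.4 kcal/mol.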